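We read the bonds that have to be made and broken off the drawing, `[BH3-:3][NH3+:6].c1ccc(/[N:9]=[CH:5]/C2CC2)cc1>>[BH2:3][NH2:6].c1ccc([NH:9][CH2:5]C2CC2)cc1`: H6-N9 and H3-C5 form, H6-N6 and B3-H3 break. As drawn, from left to right, this step is a transfer of two hydrogens from an amine borane to an imine. On the left, H6 sits on N6 and H3 on B3, while C5 and N9 are the two ends of the double bond, with the cyclopropyl ring on C5 and the phenyl ring on N9. On the right, C5-N9 drops to a single bond. So each end of that bond picks up one hydrogen, the former H6 on N9 and the former H3 on C5. B3 carries a formal minus on the left and N6 a formal plus; the right side shows neither charge.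

We have one set of structures to work with: the saddle point and the minima on both sides were optimised at B3LYP-D3(BJ)/def2-SVP in the gas phase, and every other level is a single point on those structures. Two questions stand open on the board. How high is the saddle point, and how far does that number differ from one level to the next?

Energies are given in electronic energy at B3LYP-D3(BJ)/def2-SVP in the gas phase, unless something else is named, and a barrier is counted from the separated molecules. For the climb from the two molecules, the calculation gives a 3.5 kcal/mol barrier in electronic energy above the separated molecules at B3LYP-D3(BJ)/def2-SVP in the gas phase. The step as a whole comes to a -28.6 kcal/mol reaction energy in electronic energy between the separate, relaxed molecules of the two sides at B3LYP-D3(BJ)/def2-SVP in the gas phase.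

Now we keep the structures and change the level, beginning with a pair that shares a functional and differs in basis set. The first of the pair brings an 8.3 kcal/mol barrier in electronic energy above the separated molecules at M06-2X/6-31G(d)//B3LYP-D3(BJ)/def2-SVP in the gas phase, and the step as a whole comes to a -27.2 kcal/mol reaction energy in electronic energy between the separate, relaxed molecules of the two sides at M06-2X/6-31G(d)//B3LYP-D3(BJ)/def2-SVP in the gas phase. Set against where we began, in electronic energy in the gas phase, the change from B3LYP-D3(BJ)/def2-SVP to M06-2X/6-31G(d)//B3LYP-D3(BJ)/def2-SVP raises the barrier, counted from the separated molecules, by 4.8 kcal/mol.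

The second of the pair brings an 8.4 kcal/mol barrier in electronic energy above the separated molecules at M06-2X/6-311+G(d,p)//B3LYP-D3(BJ)/def2-SVP in the gas phase, alongside a -30.6 kcal/mol reaction energy in electronic energy between the separate, relaxed molecules of the two sides at M06-2X/6-311+G(d,p)//B3LYP-D3(BJ)/def2-SVP in the gas phase. Against our starting level, in electronic energy in the gas phase, the change from B3LYP-D3(BJ)/def2-SVP to M06-2X/6-311+G(d,p)//B3LYP-D3(BJ)/def2-SVP raises the barrier, counted from the separated molecules, by 4.8 kcal/mol.

Next we keep that basis set and take another functional, which brings an 8.4 kcal/mol barrier in electronic energy above the separated molecules at ωB97X-D/6-311+G(d,p)//B3LYP-D3(BJ)/def2-SVP in the gas phase, alongside a -31.0 kcal/mol reaction energy in electronic energy between the separate, relaxed molecules of the two sides at ωB97X-D/6-311+G(d,p)//B3LYP-D3(BJ)/def2-SVP in the gas phase. Once again we write the shift beside it: in electronic energy in the gas phase, the change from B3LYP-D3(BJ)/def2-SVP to ωB97X-D/6-311+G(d,p)//B3LYP-D3(BJ)/def2-SVP raises the barrier, counted from the separated molecules, by 4.9 kcal/mol.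

Two levels remain on the board, and they share a basis set. One of them brings a 4.3 kcal/mol barrier in electronic energy above the separated molecules at PBE0-D3(BJ)/def2-TZVP//B3LYP-D3(BJ)/def2-SVP in the gas phase, alongside a -28.7 kcal/mol reaction energy in electronic energy between the separate, relaxed molecules of the two sides at PBE0-D3(BJ)/def2-TZVP//B3LYP-D3(BJ)/def2-SVP in the gas phase. For this one, in electronic energy in the gas phase, the change from B3LYP-D3(BJ)/def2-SVP to PBE0-D3(BJ)/def2-TZVP//B3LYP-D3(BJ)/def2-SVP moves the barrier, counted from the separated molecules, by 0.8 kcal/mol, which counts as about the same.

The other brings an 11.2 kcal/mol barrier in electronic energy above the separated molecules at ωB97M-V/def2-TZVP//B3LYP-D3(BJ)/def2-SVP in the gas phase, alongside a -29.0 kcal/mol reaction energy in electronic energy between the separate, relaxed molecules of the two sides at ωB97M-V/def2-TZVP//B3LYP-D3(BJ)/def2-SVP in the gas phase. That leaves one shift to write down: in electronic energy in the gas phase, the change from B3LYP-D3(BJ)/def2-SVP to ωB97M-V/def2-TZVP//B3LYP-D3(BJ)/def2-SVP raises the barrier, counted from the separated molecules, by 7.7 kcal/mol.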